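`C[c:7]1[n:5][n:3](-c2ccccc2)[c:2](=O)[o:9]1`

A methyl group sits on C7 and a phenyl group on N3. C2, the ring carbon between N3 and O9, carries an exocyclic carbonyl oxygen, and N5, between C7 and N3, carries no substituent of its own. The reactant, `Cc1nn(-c2ccccc2)c(=O)o1`, is a single five-membered heterocycle with a phenyl ring attached to one of its nitrogens. The ring consists of two carbons, two nitrogens and one oxygen. In the labelled drawing, `C[c:7]1[n:5][n:3](-c2ccccc2)[c:2](=O)[o:9]1`, O9 closes the ring by linking C2 to C7, and N3 and N5 stand bonded to each other on the opposite side.

In this step the ring opens at two places: C7-O9 breaks and N3-C2 breaks. No bond forms between atoms that were apart in the reactant. The fragment cut out of the ring consists of C2, O9 and the exocyclic oxygen. In it, C2-O9 rises to a double bond, and this fragment leaves as carbon dioxide, `O=C=O`. What remains is the open chain `C[C:7]#[N+:5][N-:3]c1ccccc1`, with the sequence C7, N5, N3. In that product, C7 and N5 are joined by a triple bond, N5 bears a formal positive charge and N3 a formal negative charge.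

Each substituent stays on the atom that carried it in the ring. The methyl group remains on C7, at one end of the chain, and the phenyl group remains on N3, at the other end. N5 stands between them, still without a substituent. The former carbonyl oxygen on C2 becomes the second oxygen of carbon dioxide. With all its labels, the change is `C[c:7]1[n:5][n:3](-c2ccccc2)[c:2](=O)[o:9]1>>C[C:7]#[N+:5][N-:3]c1ccccc1.O=[C:2]=[O:9]`.

As drawn, this reaction is a loss of carbon dioxide from a 1,3,4-oxadiazol-2(3H)-one to a nitrile imine; a card of that class is counted over 33 such reactions that we have computed ourselves, each with a path that joins its two ends; all of them start from a 1,3,4-oxadiazol-2(3H)-one with a methyl, phenyl or pentafluorophenyl group at position 5 and a carbon-bound group on the nitrogen at position 3; of this reaction the same holds, and the card was counted without it. A barrier counts from the minimum at the reactant end of the path; all energies are electronic, at ωB97M-V/def2-TZVP//B3LYP-D3(BJ)/def2-SVP in the gas phase. The card's median barrier, 59.2 kcal/mol, serves as the estimate for this reaction; eight of ten of the card's barriers lie between 57.3 kcal/mol and 60.1 kcal/mol. As an estimate for a member left out, the median of the others has a mean absolute error of 0.9 kcal/mol; for 88% of the members it lies within two kcal/mol. Computed for this reaction itself, the barrier is 59.9 kcal/mol. That lies inside the span of the card's middle eight tenths. The estimate missed by 0.7 kcal/mol, too low; that is about as large as the card's mean error of 0.9 kcal/mol. At the saddle point, C7-O9 measures 2.27 Å to 2.46 Å in eight of ten of the card's reactions; the estimate, their median, is 2.30 Å, the calculated length 2.30 Å, 0.00 Å apart; N3-C2 measures 1.66 Å to 1.78 Å in eight of ten of the card's reactions; the estimate, their median, is 1.76 Å, the calculated length 1.76 Å, 0.00 Å apart. Judged by how far the bond changes have come, the transition state is late.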